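`C=C[C@@H:4]1[CH-:9][N@+:8]1(C)N(C)N`

N8-C4 and C4-C9 are the two bonds to track in `C=C[C@@H:4]1[CH-:9][N@+:8]1(C)N(C)N>>C=C/[CH:4]=[CH:9]\[N:8](C)N(C)N`. A class here gathers steps in which the same bonds change; in this step a carbon-nitrogen bond breaks and a carbon-carbon single bond becomes a double bond; its fellow members are steps that start from one molecule, from a public data set, recomputed here. The sorting looks at the changing bonds and at which of them share an atom, at nothing beyond in the molecule; the members hold up to 10 non-hydrogen atoms.

The reactant is a neutral molecule with a three-membered ring made of C4, C9 and N8, and it carries two formal charges inside that ring. N8 is the positive centre: it bears a methyl group and a second nitrogen, and that second nitrogen holds its own methyl group and a terminal amino group, giving a chain of three nitrogens. C9 is the negative centre, a ring carbon with one hydrogen. C4 is the third ring member, a stereocentre with one hydrogen and a vinyl group; N8 is drawn as a stereocentre too. N8-C4 breaks, which opens the ring. C4-C9 rises to a double bond, and both formal charges are gone. The product is an open-chain neutral diene: the new double bond has the vinyl group on C4 and N8 on C9, drawn cis to each other, and N8 is now a neutral nitrogen. At the saddle point the reacting atoms form a ring of three atoms.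

Electronic energies in the gas phase, barriers from the minimum at the reactant end of the path; both levels on geometries from B3LYP-D3(BJ)/def2-SVP. +0.8 kcal/mol: by so much this step's barrier moves from B3LYP/def2-SVP, 12.2 kcal/mol, to B3LYP-D3(BJ)/def2-SVP, 13.0 kcal/mol. The 87 steps of its class computed alike show +0.2 kcal/mol in the median for that change, eight of ten between -0.1 kcal/mol and +0.5 kcal/mol: this step lies over the upper end of that span. The class's median move is small, +0.2 kcal/mol, so it is the allowance that counts; the barrier at B3LYP-D3(BJ)/def2-SVP of a next step computed alike is estimated by its barrier at B3LYP/def2-SVP with the class's median added, give or take 0.3 kcal/mol: eight of ten or more of the counted steps lay inside. This step's own barriers, 12.2 kcal/mol at B3LYP/def2-SVP and 13.0 kcal/mol at B3LYP-D3(BJ)/def2-SVP, differ by 0.8 kcal/mol; the class's median added gives a sum of 12.4 kcal/mol, 0.6 kcal/mol away: outside the allowance. The 87 steps counted include this step.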